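`[H]/[O+]=[C:6](/C)[NH:8]/[CH:1]=C(/[O-])O.[CH4:3]`

Start with the bonds, as always. C1-H3 forms, C6-C3 forms, and C3-H3 breaks. Those are the three changes you can read straight off the drawings, so let us look at who brings what.

The one reactant is `[H]/[O+]=[C:6](/C)[NH:8]/[CH:1]=C(/[O-])O`. C6 carries a methyl group, a protonated oxygen drawn with a positive formal charge, and the nitrogen N8. N8 is bonded in turn to C1, and C1 is doubly bonded to a carbon that bears a hydroxyl group and an oxygen drawn with a negative formal charge. The other reactant is methane, `[CH4:3]`. The product is `C[C:6](O)([NH:8][CH2:1]C(=O)O)[CH3:3]`. What has happened to methane? It has been split across the other molecule: its hydrogen H3 ends up on C1, and the methyl carbon C3 ends up on C6. In the product C6 holds two methyl groups, a hydroxyl group and N8, and the carbon next to C1 has become a carboxylic acid carbon.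

That leaves you with questions the drawings cannot settle. Does the path have one stage or several? Where on it does the transition state lie? How far has each of the three bonds come at that point? And how high is the climb?

Two conventions before any number. On the bonding side, bond orders are Wiberg bond orders in the IAO basis and charges are IAO charges. On the energy side, energies are given in electronic energy at B3LYP-D3(BJ)/def2-SVP in the gas phase, unless something else is named, and a barrier is counted from the complex of the two partners.

Now the shape of the path: the path runs in one stage. Walk along it from the reactant end and stop at the top. Keep your eye on H3, which sits between C3 and C1, and on the gap between C6 and C3. There, 39% into the stretch of the path in which the bonds change, the electronic energy at B3LYP-D3(BJ)/def2-SVP in the gas phase stands at 45.0 kcal/mol above the complex of the two partners; C1-H3 is 1.35 Å long (bond order 0.52), C6-C3 is 2.35 Å long (0.34), C3-H3 is 1.50 Å long (0.41). Is this stop the saddle point itself? Yes: the transition state comes at 39% of the stretch of the path in which the bonds change. How does the hydrogen stand between its two carbons? In the calculation, at the transition state, C3-H3 and C1-H3 are about equally far along. And as for the place of the saddle point in the whole event, judged by how far the bond changes have come, the transition state is central.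

How high is it, then? The geometry level yields a barrier in electronic energy above the complex of the two partners at B3LYP-D3(BJ)/def2-SVP in the gas phase that comes to 45.0 kcal/mol. A second functional on the same geometries returns a barrier in electronic energy above the complex of the two partners at ωB97M-V/def2-TZVP//B3LYP-D3(BJ)/def2-SVP in the gas phase that comes to 45.5 kcal/mol.

Now go on toward the product end. What remains to look at? The distance from C6 to C3, and whether H3 still has any tie to its old carbon. Close to the end of the stretch, 97% into the stretch of the path in which the bonds change, the electronic energy at B3LYP-D3(BJ)/def2-SVP in the gas phase stands at 4.2 kcal/mol above the complex of the two partners; C1-H3 is 1.11 Å long (bond order 0.89), C6-C3 is 1.84 Å long (0.88), C3-H3 is 2.16 Å long (0.01).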